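Look at `N[C:4](C[C:7](O)(O)[C:2](=O)O)=[O:5]>>N[C@@:4]1([O:5][C:2](=O)O)C[C:7]1(O)O`: C7-C4 and C2-O5 have to form, C7-C2 has to break, and C4-O5 drops to a single bond. A carbon-carbon bond forms, a carbon-oxygen bond forms, a carbon-carbon bond breaks and a carbon-oxygen double bond becomes a single bond: this pattern the step shares with the other members of its class, steps that start from one molecule, all from two public data sets, all recomputed at one level. The class takes in which changing bonds share an atom and leaves out all else in a structure; in size the members go up to 10 non-hydrogen atoms.

What is the reactant? Read it along its chain of four carbons: a primary amide at one end, a carboxylic acid at the other, and a geminal diol between them. Which atom is C4? It is the amide carbon, and it bears the amino group, the doubly bonded O5 and a methylene group. That methylene group links C4 to C7. And C7? It carries two hydroxyl groups and is bonded to C2. C2 is the carboxylic acid carbon, with a doubly bonded oxygen and a hydroxyl group of its own. At the saddle point, C2, O5, C4 and C7 form a ring of four atoms.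

What is new in the product, `N[C@@:4]1([O:5][C:2](=O)O)C[C:7]1(O)O`? It has a three-membered carbon ring, made up of C4, C7 and the methylene carbon, and a carbonate group. C4 now bears the amino group and O5 and is drawn as a stereocentre. O5 links C4 to C2, and C2 is now the carbonate carbon. C7 is now a ring carbon with two hydroxyl groups.

Measured from the minimum at the reactant end of the path, the two barriers share one level, B3LYP-D3(BJ)/def2-SVP in the gas phase, which also gave geometries and harmonic frequencies; in this class one molecule passes through the saddle point. At absolute zero the vibrations still hold energy, the zero-point energy; its change up to the saddle point corrects the electronic barrier. In electronic energy the barrier is 80.7 kcal/mol, with zero-point energy 79.1 kcal/mol: this step's correction comes to -1.6 kcal/mol. Four in five of 118 counted steps of the class show a correction from -3.8 kcal/mol to -1.5 kcal/mol, median -2.3 kcal/mol; this step's correction lies inside that range. On a further step of the class take 2.3 kcal/mol off the electronic barrier and keep a margin of 1.5 kcal/mol: that held in at least four of five counted steps. Checked on this step itself: 78.4 kcal/mol from the rule, 79.1 kcal/mol from the calculation, a distance of 0.7 kcal/mol, inside the margin.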